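Two groups sit on the ring in `COc1cs[c:4]([N:2]=[N+:7]=[N-:1])[n:8]1>>COc1cs[c:4]2[n:2][n:7][n:1][n:8]12`: a methoxy group and an azide group. The ring of the reactant is five-membered, with one sulfur, one nitrogen and three carbons. The azide group stands on C4, the ring carbon between the sulfur and N8. It is joined through N2; N7 is its middle atom and carries the formal positive charge, and N1 is its terminal atom and carries the formal negative charge. The methoxy group stands on the other ring carbon bonded to N8. The third ring carbon carries a hydrogen and links the methoxy-bearing carbon to the sulfur.

What do the drawn structures say about the connections on the right of the arrow? There N1 is bonded to N8, so the atoms C4, N2, N7, N1 and N8 form a ring. The product as drawn has two five-membered rings that share one bond, and the formal charges of the azide group are gone. N8 has two bonds on the left and a third on the right, to N1. C4 keeps its three neighbours: the sulfur, N2 and N8. N7 stays between N2 and N1. The one bond drawn as new is N8-N1, and no bond is drawn as broken.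

As drawn, from left to right, this step is an azide-tetrazole ring closure.

Which other bonds take part? The charges are IAO charges and the bond orders are of Wiberg's kind, in the IAO basis. By these bond orders, C4-N2 goes up, and N7-N1 and C4-N8 go down.

What is open now is the shape of the path, the place of the transition state on it and the height of the barrier. How many stages does the path have? The path has a single stage.

What is there to look at along that path, from the reactant end onward? Energies are given in electronic energy at B3LYP-D3(BJ)/def2-SVP in the gas phase, unless something else is named, and a barrier is counted from the minimum at the reactant end of the path. The new bond is N8-N1, and its two atoms are the ones to follow. At 1% of the stretch of the path in which the bonds change the electronic energy at B3LYP-D3(BJ)/def2-SVP in the gas phase is 17.2 kcal/mol above the minimum at the reactant end of the path, with N8-N1 at 2.42 Å (bond order 0.09).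

Where on the path does the transition state lie? The transition state comes at 52% of the stretch of the path in which the bonds change. Judged by how far the bond changes have come, the transition state is central.

How do N8 and N1 stand at that saddle point? The distance between these two atoms and the bond order of the new bond are again the things to read. At 52% of the stretch of the path in which the bonds change the electronic energy at B3LYP-D3(BJ)/def2-SVP in the gas phase is 25.9 kcal/mol above the minimum at the reactant end of the path, with N8-N1 at 1.90 Å (bond order 0.52).

How high is the barrier? The climb comes out as a barrier of 25.9 kcal/mol in electronic energy above the minimum at the reactant end of the path at B3LYP-D3(BJ)/def2-SVP in the gas phase, beside a barrier of 23.5 kcal/mol in electronic energy above the minimum at the reactant end of the path at ωB97M-V/def2-TZVP//B3LYP-D3(BJ)/def2-SVP in the gas phase.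

Where along the stretch does the new bond reach the middle of its change? N8-N1 reaches half of its change at 59% of the stretch of the path in which the bonds change.

The next place to look is the part of the path past the transition state, with the same two nitrogens in view. How long is N8-N1 at a point close to the close of the stretch, and what is its bond order there? At 98% of the stretch of the path in which the bonds change the electronic energy at B3LYP-D3(BJ)/def2-SVP in the gas phase is 14.2 kcal/mol above the minimum at the reactant end of the path, with N8-N1 at 1.42 Å (bond order 1.10). At 98% of that stretch the path is not yet at its end: the energy there lies 3.7 kcal/mol above the minimum at the product end of the path. The calculation gives a reaction energy of 10.5 kcal/mol in electronic energy between the minima at the two ends of the path at B3LYP-D3(BJ)/def2-SVP in the gas phase.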